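Here is the problem as it is set: `C#[C:2][C:7](=O)[N:9](C)[C:8](=O)O>>C[N:9]=[C:7]=O.C#[C:2][C:8](=O)O`. How high is the barrier above the reactant, and which of C7-C2 and C8-C2 is further along at the transition state, if either? The convention for the answer comes next. The saddle point and the energies are the RGD1 data set's: electronic energies at B3LYP-D3/TZVP in the gas phase, each side as the set optimised it, each molecule on its own. The set assigned the saddle point to this reaction with a trained classifier and reports no path followed from it at a DFT level. Bond orders (Wiberg, IAO basis) and IAO charges are ours, at B3LYP-D3(BJ)/def2-SVP on the set's geometries.

We read the structures. In the reactant, N9 carries a methyl group and two carbonyl carbons: C7, which holds the alkynyl carbon C2, and C8, which holds the hydroxyl group. In the products C2 sits on C8, and N9 keeps only C7. So C8-C2 forms, while C7-C2 breaks and N9-C8 breaks. The reacting atoms C2, C7, N9 and C8 form a ring of four atoms at the transition state.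

What would one say from the structures alone? The forecaster reasoned that a four-centre shift costs a great deal, because the migrating carbon would have to bridge two carbons bonded to a common nitrogen at poor angles. It thought the alkynyl group a good migrating group, and it thought the release of two stable products should ease the cost. The forecaster pictured C2 bridging with the new bond to C8 still long. It expected the bond from N9 to C8 to be stretched substantially but not completely broken.

Now the height. The calculation finds a 77.1 kcal/mol barrier above the reactant. The blind forecast of 44.0 kcal/mol for the barrier was 33.1 kcal/mol too low. For the other direction we have a reverse barrier of 59.1 kcal/mol above the separate products. The balance between the two sides is a reaction energy that comes to 18.0 kcal/mol.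

Next the geometry of the ring, where the optimised saddle point has C8-C2 at 1.69 Å and C7-C2 at 1.99 Å and N9-C8 at 1.69 Å at the transition state. On the new carbon-carbon bond: the forecast of 2.10 Å for C8-C2 was 0.41 Å too long. The forecast of 1.80 Å for N9-C8 was 0.11 Å too long, which counts as a hit.

Finally, how far has each bond come? In shares of bond order, C8-C2 has made 65% of its change in bond order, and C7-C2 has made 68% of its change in bond order. The nitrogen side: N9-C8 has made 47% of its change in bond order.

Answer: a barrier of 77.1 kcal/mol above the reactant at B3LYP-D3/TZVP; C7-C2 and C8-C2 equally far along at the transition state.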